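A: Start at the reactant end with `N#Cc1cccc([C@H]2C=CCN=N2)c1`. It is a six-membered ring with two neighbouring nitrogens, and it carries a phenyl ring that bears a cyano group in the meta position.

B: Label the ring for me.

A: With labels it is `N#Cc1cccc([C@H:5]2[CH:8]=[CH:2][CH2:3][N:6]=[N:7]2)c1`. Going round: C5 holds the phenyl ring and one hydrogen, C8 and C2 share the carbon-carbon double bond, C3 is a methylene, N6 and N7 share the nitrogen-nitrogen double bond, and N7 is bonded back to C5.

B: So each nitrogen has one ring carbon as its neighbour?

A: Yes: N7 is bonded to C5, and N6 to C3. Those are the two links between the nitrogen pair and the carbon chain. The rest of the ring is a chain of four carbons: C5, C8, C2, C3.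

B: What stands on the other side of the arrow?

A: Two molecules: dinitrogen, `N#N`, and the diene `[CH2:3]=[CH:2]/[CH:8]=[CH:5]/c1cccc(C#N)c1`. The phenyl ring stays on C5, and C3 is the terminal methylene.

B: Then which bonds change?

A: C5-N7 breaks and C3-N6 breaks. C5-C8 rises to a double bond, C2-C3 rises to a double bond, and C8-C2 drops to a single bond. N6-N7 rises to a triple bond.

B: Give that step its name.

A: The step drawn here, read from left to right, is a retro-Diels-Alder loss of dinitrogen from a 3,6-dihydropyridazine to a diene.

B: Two carbon-nitrogen bonds break in this step, then. What is open? Where does the transition state lie on the path, how high is it, how many stages does the path hold, and what energy separates the two ends?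

A: Those need conventions. What follows is electronic energy at B3LYP-D3(BJ)/def2-SVP in the gas phase wherever nothing else is named, with each barrier counted from the minimum at the reactant end of the path. Bond orders are Wiberg bond orders in the IAO basis and charges are IAO charges.

B: Begin with the two carbon-nitrogen bonds on the climb. What are the lengths and the bond orders of C5-N7 and C3-N6 there, and where does the energy stand?

A: In the calculation, 26% into the stretch of the path in which the bonds change, the electronic energy at B3LYP-D3(BJ)/def2-SVP in the gas phase stands at 6.0 kcal/mol above the minimum at the reactant end of the path; C5-N7 is 1.90 Å long (bond order 0.56), C3-N6 is 1.67 Å long (0.73).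

B: Where, then, is the transition state?

A: On the computed path, the transition state comes at 27% of the stretch of the path in which the bonds change. Judged by how far the bond changes have come, the transition state is early.

B: And its height?

A: The calculation gives a barrier of 6.0 kcal/mol in electronic energy above the minimum at the reactant end of the path at B3LYP-D3(BJ)/def2-SVP in the gas phase. Beside it stands a barrier of 10.2 kcal/mol in electronic energy above the minimum at the reactant end of the path at ωB97M-V/def2-TZVP//B3LYP-D3(BJ)/def2-SVP in the gas phase.

B: How many stages are there between the two ends?

A: For this step, the path has a single stage.

B: Now look at the other end of the stretch. N6 and N7 are the atoms leaving the carbon chain: how much is left of C5-N7 and C3-N6 there, with the energy beside them?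

A: Along the computed path, 98% into the stretch of the path in which the bonds change, the electronic energy at B3LYP-D3(BJ)/def2-SVP in the gas phase stands at 25.9 kcal/mol below the minimum at the reactant end of the path; C5-N7 is 2.49 Å long (bond order 0.05), C3-N6 is 2.50 Å long (0.06). The point at 98% of that stretch is not the path's end: its energy stands 10.5 kcal/mol above the minimum at the product end of the path. The step has a -36.4 kcal/mol reaction energy in electronic energy between the minima at the two ends of the path at B3LYP-D3(BJ)/def2-SVP in the gas phase.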